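`C1C[N+:5]([O-:6])=[CH:3]C1.COC(=O)[C:4](C(F)(F)F)=[O:1]`

C3-O1 and O6-C4 are the two bonds to be made in `C1C[N+:5]([O-:6])=[CH:3]C1.COC(=O)[C:4](C(F)(F)F)=[O:1]>>COC(=O)[C@@:4]1(C(F)(F)F)[O:6][N:5]2CCC[C@@H:3]2[O:1]1`, and C3-N5 and O1-C4 each drops to a single bond.

As drawn, from left to right, this step is a 1,3-dipolar cycloaddition of a nitrone to a carbonyl group.

What is the molecule that brings C3? It is a cyclic nitrone, a five-membered ring made up of N5, C3 and three methylene groups. C3-N5 is the double bond of this ring. O6 stands outside the ring on N5. As drawn, N5 bears a formal positive charge and O6 a formal negative charge.

What is the molecule that brings C4? It is methyl trifluoropyruvate, an open-chain molecule. O1-C4 is its reacting carbonyl group, and a second carbonyl group belongs to the ester.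

What sits at the reacting atoms? C3 carries one hydrogen. C4 carries a trifluoromethyl group and the methoxycarbonyl group. O1 and O6 are the oxygen ends, and each has one partner to find: O1 pairs with C3, and O6 pairs with C4.

What stands on the right of the arrow? There is one molecule, bicyclic and with formal charges on none of its atoms. Its new ring has five members: C4, O6, N5, C3 and O1. This ring and the ring of the nitrone share the bond C3-N5, and nitrogen and both oxygens lie in the new ring.

Which centres does the drawing specify? On the right, C3 and C4 are stereocentres, each drawn with one configuration.

The class is one in which two molecules become one; a reaction energy here is the product side's energy less the reactant side's, taken between the separate, relaxed molecules of the two sides; a single level serves throughout, B3LYP-D3(BJ)/def2-SVP in the gas phase, for geometries and harmonic frequencies too.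

This step's reaction energy is -26.0 kcal/mol in electronic energy and -22.7 kcal/mol with zero-point energy: a correction of +3.3 kcal/mol.

The correction is a change in zero-point energy, the energy that every vibration keeps even at absolute zero: two molecules end as one, so free motion has turned into further vibrations, and the product side holds more zero-point energy.

Class aside, over 22,029 computed steps in which two molecules become one, none larger than 28 non-hydrogen atoms, the corrections centre on a median of +4.5 kcal/mol, with four in five between +3.4 kcal/mol and +5.6 kcal/mol; without a class to go by, the estimate is the electronic reaction energy plus 4.5 kcal/mol, give or take 1.1 kcal/mol. That margin comes from the classes counted, most of them cycloadditions, and holds less often outside them.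

The 36 steps counted for this class have their median correction at +3.9 kcal/mol, and four in five of the corrections lie between +3.4 kcal/mol and +4.5 kcal/mol; this step's own correction lies under that range.

The finer rule puts the reaction energy with zero-point energy of a further step of the class at its electronic reaction energy plus 3.9 kcal/mol, margin 0.6 kcal/mol, that range's farthest reach from its median; a margin here is on the correction alone, not on the reaction energy's own accuracy.

This step by the coarser rule: -21.5 kcal/mol, against -22.7 kcal/mol from the calculation, a gap of 1.2 kcal/mol, outside that rule's margin of 1.1 kcal/mol.

Worked with the class's median, -26.0 kcal/mol plus 3.9 kcal/mol comes to -22.1 kcal/mol, 0.6 kcal/mol from the computed -22.7 kcal/mol, inside the class's margin of 0.6 kcal/mol; on this step the class's rule is the closer of the two; since the class's margin is the longer side of the class's range, a step beyond the end nearer the median can still lie inside that margin.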